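I take the step as drawn: `O=C1CC[N+:5](=[CH2:9])[N-:2]1.O=C[CH:7]=[CH2:1]>>O=C[C@@H:7]1[N:2]2C(=O)CC[N:5]2[CH2:9][CH2:1]1`.

The forecaster pictured a dipole running across C9, N5 and N2, with C9 and N2 as its two ends. I stay with the drawing for a moment before I follow that thought any further. As drawn, from left to right, this step is a 1,3-dipolar cycloaddition of an azomethine imine to an alkene. Partner A is `[CH2:9]=[N+:5]1CCC(=O)[N-:2]1`, which bears N2, N5 and C9, and partner B is `[CH2:1]=[CH:7]C=O`, which bears C1 and C7.

I read partner A atom by atom. It has a five-membered ring. N2 carries the formal minus charge and stands next to the ring carbonyl. N5 carries the formal plus charge and holds C9 as a methylene end through a double bond. Now partner B. C1 is its methylene end, and C7 bears the formyl group. The product is `O=C[C@H:7]1[CH2:1][CH2:9][N:5]2CCC(=O)[N:2]12`, two five-membered rings fused along the bond between the two nitrogens. I can now list the changes. Two bonds form, C9-C1 and N2-C7. C9-N5 drops to a single bond. C1-C7 drops to a single bond. That settles the atoms, and I go back to the forecaster.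

The forecaster reasoned that the formyl group would be a strong electron acceptor. That would make partner B the electrophile and partner A the nucleophile. The forecaster judged C1 to be the most electrophilic position of partner B. The forecaster reasoned that C9 would be the most nucleophilic end of partner A because the anionic nitrogen would push electron density onto it, but that is mistaken: the nucleophilic end of an azomethine imine is the terminal nitrogen, here N2. On the forecaster's premise, C9-C1 should be the leading bond, the shorter one and the one further along. The forecaster expected N2-C7 to trail because delocalization into the neighbouring carbonyl should stabilize N2 and C7 should be the less electrophilic alkene carbon. The forecaster guessed a barrier above the complex of the two partners from the picture of a good dipole meeting an activated alkene. The forecaster guessed a length for each forming bond, with the usual range for such steps as its guide. The forecaster concluded that these lengths would place the transition state in the central region.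

Now I turn to the calculation, and I fix the convention straight away: energies are given in electronic energy with zero-point energy at ωB97M-V/def2-TZVP//B3LYP-D3(BJ)/def2-SVP in the gas phase and a barrier is counted from the complex of the two partners, unless something else is named.

How high is the climb? Level after level on the same structures (the saddle point and the minima on both sides, from B3LYP-D3(BJ)/def2-SVP), the barrier in electronic energy with zero-point energy above the complex of the two partners in the gas phase reads 9.8 kcal/mol at B3LYP-D3(BJ)/def2-SVP, 10.4 kcal/mol at B3LYP/6-31G(d), 9.4 kcal/mol at B3LYP-D3(BJ)/6-31G(d), 11.3 kcal/mol at ωB97X-D/def2-SVP and 13.6 kcal/mol at ωB97M-V/def2-TZVP. The blind forecast of 12.0 kcal/mol for the barrier in electronic energy with zero-point energy above the complex of the two partners at ωB97M-V/def2-TZVP//B3LYP-D3(BJ)/def2-SVP in the gas phase turned out 1.6 kcal/mol too low, which counts as a hit.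

What about the whole step, from one end to the other? The calculation arrives at a reaction energy of -31.7 kcal/mol at ωB97M-V/def2-TZVP//B3LYP-D3(BJ)/def2-SVP in the gas phase, in electronic energy with zero-point energy, between the minima at the two ends of the path.

Next I split the climb by partner. The electronic distortion energy of partner B at B3LYP-D3(BJ)/def2-SVP in the gas phase, 8.3 kcal/mol, is smaller than that of partner A, 11.7 kcal/mol. Opposite these two costs stands an electronic interaction energy of -20.4 kcal/mol between the two distorted partners at the transition state at B3LYP-D3(BJ)/def2-SVP in the gas phase.

Which pair of orbitals lies closer? The gap from the HOMO of partner A to the LUMO of partner B at B3LYP-D3(BJ)/def2-SVP, 4.2 eV, is smaller than the gap from the HOMO of partner B to the LUMO of partner A at B3LYP-D3(BJ)/def2-SVP, 5.5 eV.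

Now the geometry. The transition state I follow is exo, with the formyl group s-cis to the reacting C1-C7 double bond. I begin with the new carbon-carbon contact. The optimised structure has C9-C1 at 2.08 Å at the transition state. The forecast of 2.20 Å for C9-C1 turned out 0.12 Å too long, which counts as a hit. For scale, the path ends with C9-C1 at 1.54 Å at the product end of the path.

I move to the new nitrogen-carbon contact. Here the computed structure has N2-C7 at 2.41 Å at the transition state. The forecast of 2.50 Å for N2-C7 turned out 0.09 Å too long, which counts as a hit. For scale again, the path ends with N2-C7 at 1.45 Å at the product end of the path.

Lengths alone leave me short of the full look of this structure, so I bring in bond orders. One convention comes with them: charges are IAO charges and bond orders are Wiberg bond orders in the IAO basis, at B3LYP-D3(BJ)/def2-SVP.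

I start with the two forming bonds. The transition state carries a bond order of 0.44 for C9-C1 at the transition state and a bond order of 0.21 for N2-C7. The two bonds drawn double in the partners come with a bond order of 1.34 for C9-N5 and a bond order of 1.49 for C1-C7.

How does the path run? Along the path the bonds change in one stage. Which forming bond has moved on further? At the transition state, C9-C1 is further along than N2-C7. The calculation assigns a synchronicity of 0.66 at the transition state.

Now I put each forming bond on its own scale. C9-C1 has covered 44% of the way to its product bond order at the transition state. N2-C7 has covered 22% of the way to its product bond order. On average the two forming bonds stand at 33% of their change in bond order. The blind forecast that the transition state would be central does not hold: this is an early transition state.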